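The ring of atoms in which the bonds change is built from this reaction: `C1CC1[C:4](C1CC1)=[S+:2][O-:7].FC(F)(F)[C:6]#[CH:9]>>FC(F)(F)[C:6]1=[CH:9][O:7][S:2][C:4]1(C1CC1)C1CC1`.

As drawn, from left to right, this step is a 1,3-dipolar cycloaddition of a sulfine (a thiocarbonyl oxide) to an alkyne.

On the left stand two separate molecules. The sulfine is `[O-:7][S+:2]=[C:4](C1CC1)C1CC1`: a chain of three atoms, C4, S2 and O7, with C4 doubly bonded to S2, a formal positive charge on S2 and a formal negative charge on O7. The alkyne is `[CH:9]#[C:6]C(F)(F)F`, a terminal alkyne whose triple bond joins C6 and C9. Two cyclopropyl groups sit on C4, the carbon end of the sulfine, and O7 is its oxygen end. C6 carries the trifluoromethyl group, and C9 carries the one hydrogen of the alkyne. On the right stands one molecule, `FC(F)(F)[C:6]1=[CH:9][O:7][S:2][C:4]1(C1CC1)C1CC1`, with a ring of five atoms: one sulfur, one oxygen and three carbons. Two bonds are new in it. C4-C6 forms between the carbon end of the sulfine and the alkyne carbon with the trifluoromethyl group, and O7-C9 forms between the oxygen end and the alkyne carbon with the hydrogen. C4-S2 drops to a single bond, and C6-C9 goes from a triple bond to the double bond of the ring. Neither formal charge remains: S2 and O7 are both neutral in the product as drawn.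

In this class two molecules become one; each reaction energy is the difference between the separate, relaxed molecules of the two sides: what the product side has, less what the reactant side has; geometries, harmonic frequencies and energies are all computed at B3LYP-D3(BJ)/def2-SVP in the gas phase; 298.15 K, every species an ideal gas at 1 atm. A correction of +17.8 kcal/mol leads from this step's reaction energy of -67.3 kcal/mol in electronic energy to -49.5 kcal/mol in free energy. By itself the entropy term is +14.8 kcal/mol: of two molecules' translation and rotation only one molecule's is left in the product; beside the entropy term stands +3.0 kcal/mol of zero-point energy and thermal enthalpy. Class aside, over 22,021 computed steps in which two molecules become one, none larger than 28 non-hydrogen atoms, the corrections centre on a median of +18.1 kcal/mol, with four in five between +16.1 kcal/mol and +19.7 kcal/mol; for a step whose class is not counted, that gives: electronic reaction energy plus 18.1 kcal/mol, margin 2.0 kcal/mol. That margin comes from the classes counted, most of them cycloadditions, and does not hold for every class: many steps that join two molecules add only about 15 kcal/mol. +17.8 kcal/mol is the median correction of 679 counted steps of this one class; four in five of them lie from +16.3 kcal/mol to +19.2 kcal/mol; this step lies inside that range. The reaction energy in free energy of a further step of this class is estimated by its electronic reaction energy plus 17.8 kcal/mol, the margin being 1.5 kcal/mol, as far as that range reaches from the median; such a margin covers the correction alone and says nothing of how accurate either reaction energy is. Here the rule by the count of molecules yields -49.2 kcal/mol and the calculation -49.5 kcal/mol: a gap of 0.3 kcal/mol, inside that rule's margin of 2.0 kcal/mol. With the class's median, -67.3 kcal/mol plus 17.8 kcal/mol, the estimate for this step, -49.5 kcal/mol, meets the computed value to the tenth; here the class's rule comes nearer. Oxidised sulfur needs a larger basis than def2-SVP. B3LYP-D3(BJ)/def2-SVP puts this step's electronic reaction energy too low: on the same geometries ωB97M-V/def2-TZVP gives -55.8 kcal/mol.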